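The forecaster could see the two drawn structures, the list of bonds that change, and the method to be used; it could see no energy, no distance and no bond order. The reactant is `Cc1ccc(C)[nH]1`, a five-membered ring with a nitrogen that bears a hydrogen and with a methyl group on each of the two ring carbons next to that nitrogen. The product is `C=C1C=C[C-](C)[NH2+]1`. With labels on the reacting atoms the step is `Cc1cc[c:5]([CH3:1])[nH:9]1>>C[C-]1C=C[C:5](=[CH2:1])[NH2+:9]1`. C1 is the carbon of one methyl group, C5 the ring carbon that carries it, and N9 the ring nitrogen joined to C5. In this step C1-H1 breaks and N9-H1 forms. As drawn, C5-C1 rises to a double bond, N9 ends with two hydrogens and a formal positive charge, and the ring carbon that carries the other methyl group ends with a formal negative charge. C1, H1, N9 and C5 are the reacting atoms, and they close a ring of four atoms at the transition state.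

The forecaster reasoned that a hydrogen passing between two atoms held on the same carbon would have to cross a tight angle at C5. It reasoned that the breaking and the forming bond could not lie on one line, and it judged that this would be among the hardest ways to move a hydrogen. The forecaster held that the product would be costly as well, since it would carry separated charges without a medium around it. It also thought that the ring would give up the stabilization of its cyclic conjugation. From a product expected to lie high above the reactant, the forecaster inferred that the saddle point should look like the product. The hydrogen was expected to stand closer to nitrogen than to carbon, with the bond to C1 stretched and the bond to N9 already short. The forecaster concluded that the cost of the four-atom ring and the cost of the product should both enter the barrier, and it expected a barrier above that of a comparable shift without a change in energy.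

Geometry comes before energy. On the reactant side the calculation gives C1-H1 at 1.10 Å at the reactant end of the path, and on the far side it gives N9-H1 at 1.02 Å at the product end of the path. Between these two the saddle point has 1.23 Å for N9-H1 and 1.69 Å for C1-H1 at the transition state. It is marked by a single imaginary frequency of 1998i cm-1. The motion along that mode can be divided between the two bonds to hydrogen: of the stretching of the two forming and breaking bonds in the imaginary mode, N9-H1 makes up 48%, and of the stretching of the two forming and breaking bonds in the imaginary mode, C1-H1 makes up 52%.

How far has each bond changed at this point? For what follows, bond orders are Wiberg bond orders in the IAO basis and charges are IAO charges, at B3LYP-D3(BJ)/def2-SVP. The calculation gives a bond order of 0.49 for N9-H1 at the transition state and a bond order of 0.27 for C1-H1. For the two bonds at C5 that keep their atoms it gives a bond order of 1.21 for C5-C1 and a bond order of 0.88 for C5-N9. In terms of progress, N9-H1 stands at 56% of its change in bond order, and C1-H1 stands at 72% of its change in bond order. As a mean, the two forming and breaking bonds have made 64% of their change in bond order on average. The calculation also gives a synchronicity of 0.87 at the transition state, and along the path the bonds change in one stage.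

The charges tell where the electrons stand while the hydrogen is in transit. The calculation starts from H1 with a charge of 0.13 e at the reactant end of the path and C1 with a charge of -0.40 e. At the saddle point it gives H1 with a charge of 0.30 e at the transition state and C1 with a charge of -0.62 e. For the nitrogen it gives N9 with a charge of -0.23 e at the reactant end of the path and then N9 with a charge of -0.29 e at the transition state.

Now the energies, for which the level is M06-2X/def2-TZVP//B3LYP-D3(BJ)/def2-SVP in the gas phase and the energies are given in electronic energy, unless something else is named; a barrier is counted from the minimum at the reactant end of the path. For the whole step the calculation gives a reaction energy of 70.7 kcal/mol in electronic energy between the minima at the two ends of the path at M06-2X/def2-TZVP//B3LYP-D3(BJ)/def2-SVP in the gas phase. For the climb to the saddle point it gives a barrier of 100.7 kcal/mol in electronic energy above the minimum at the reactant end of the path at M06-2X/def2-TZVP//B3LYP-D3(BJ)/def2-SVP in the gas phase.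

The verdicts can be taken item by item. On the place of the saddle point along the path, the blind forecast that the transition state would be late holds: this is a late transition state. On the bond to nitrogen, the blind forecast of 1.27 Å for N9-H1 at the transition state came out 0.04 Å too long, which counts as a hit. On the bond to carbon, the forecast of 1.45 Å for C1-H1 came out 0.24 Å too short. On the energy, the blind forecast of 72.0 kcal/mol for the barrier in electronic energy above the minimum at the reactant end of the path at M06-2X/def2-TZVP//B3LYP-D3(BJ)/def2-SVP in the gas phase came out 28.7 kcal/mol too low.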